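`[CH2:8]=[S+:7][O-:6].CCOC(=O)C[C:9]#[CH:2]`

The ring in which the bonds change holds five atoms at the saddle point: C8, S7, O6, C2 and C9. They come from two molecules, and the reaction joins them as follows: `[CH2:8]=[S+:7][O-:6].CCOC(=O)C[C:9]#[CH:2]>>CCOC(=O)C[C:9]1=[CH:2][O:6][S:7][CH2:8]1`.

As drawn, from left to right, this step is a 1,3-dipolar cycloaddition of a sulfine (a thiocarbonyl oxide) to an alkyne.

What must change between the two sides? Reading the structures, two bonds form, C8-C9 and O6-C2. C8-S7 drops to a single bond. C9-C2, triple in the alkyne, stands as a double bond in the product. The ester group stays in the side chain on C9, and C2 keeps its hydrogen.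

Where do the geometries come from? The saddle point and the minima on both sides were optimised at B3LYP-D3(BJ)/def2-SVP, in the gas phase. Every other level here is a single point on those geometries. Two questions are open: how high is the barrier at the geometry's own level, and what number does each other level give for this one saddle point?

Unless something else is named, barriers are counted from the separated molecules and given in electronic energy, in the gas phase, at B3LYP-D3(BJ)/def2-SVP. The calculation gives the step a barrier that comes to 10.7 kcal/mol in electronic energy above the separated molecules at B3LYP-D3(BJ)/def2-SVP in the gas phase. And the balance between the two sides? For that the step has a reaction energy that comes to -67.2 kcal/mol in electronic energy between the separate, relaxed molecules of the two sides at B3LYP-D3(BJ)/def2-SVP in the gas phase.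

What does B3LYP/def2-SVP give, a level with the basis set of the geometry's own? On those structures the step carries a barrier that comes to 18.6 kcal/mol in electronic energy above the separated molecules at B3LYP/def2-SVP//B3LYP-D3(BJ)/def2-SVP in the gas phase. Beside it stands a reaction energy that comes to -61.1 kcal/mol in electronic energy between the separate, relaxed molecules of the two sides at B3LYP/def2-SVP//B3LYP-D3(BJ)/def2-SVP in the gas phase. With B3LYP-D3(BJ)/def2-SVP as the reference, B3LYP/def2-SVP//B3LYP-D3(BJ)/def2-SVP gives a barrier, counted from the separated molecules, that is 7.9 kcal/mol higher, in electronic energy in the gas phase.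

Next, one basis set for another: what does B3LYP-D3(BJ)/6-31G(d) give? A single point there yields a barrier that comes to 10.6 kcal/mol in electronic energy above the separated molecules at B3LYP-D3(BJ)/6-31G(d)//B3LYP-D3(BJ)/def2-SVP in the gas phase. The two sides are then separated by a reaction energy that comes to -66.8 kcal/mol in electronic energy between the separate, relaxed molecules of the two sides at B3LYP-D3(BJ)/6-31G(d)//B3LYP-D3(BJ)/def2-SVP in the gas phase. With B3LYP-D3(BJ)/def2-SVP as the reference, B3LYP-D3(BJ)/6-31G(d)//B3LYP-D3(BJ)/def2-SVP moves the barrier, counted from the separated molecules, by no more than 0.1 kcal/mol, in electronic energy in the gas phase: the two values count as about the same.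

Now a different functional, with the basis set of the geometry's own level: what does ωB97X-D/def2-SVP give? This single point assigns the step a barrier that comes to 16.0 kcal/mol in electronic energy above the separated molecules at ωB97X-D/def2-SVP//B3LYP-D3(BJ)/def2-SVP in the gas phase. With it comes a reaction energy that comes to -70.8 kcal/mol in electronic energy between the separate, relaxed molecules of the two sides at ωB97X-D/def2-SVP//B3LYP-D3(BJ)/def2-SVP in the gas phase. With B3LYP-D3(BJ)/def2-SVP as the reference, ωB97X-D/def2-SVP//B3LYP-D3(BJ)/def2-SVP gives a barrier, counted from the separated molecules, that is 5.3 kcal/mol higher, in electronic energy in the gas phase.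

One level remains, which differs from the geometry's own in functional and in basis set. What number does it put on this saddle point? The step receives a barrier that comes to 21.7 kcal/mol in electronic energy above the separated molecules at ωB97M-V/def2-TZVP//B3LYP-D3(BJ)/def2-SVP in the gas phase. Its balance is a reaction energy that comes to -53.3 kcal/mol in electronic energy between the separate, relaxed molecules of the two sides at ωB97M-V/def2-TZVP//B3LYP-D3(BJ)/def2-SVP in the gas phase. With B3LYP-D3(BJ)/def2-SVP as the reference, ωB97M-V/def2-TZVP//B3LYP-D3(BJ)/def2-SVP gives a barrier, counted from the separated molecules, that is 11.0 kcal/mol higher, in electronic energy in the gas phase.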